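`[CH2:7]=[NH+:6][CH2-:2].CC(C)O[CH:4]=[CH2:9]`

Look at what sits on the reacting atoms. One partner is the same throughout, `[CH2:7]=[NH+:6][CH2-:2]`: C2 and C7 are its two methylene ends, and N6 stands between them carrying one hydrogen. The other partner is an alkene with a single group on it, and that group sits on C4, while C9 is a bare methylene end. Here is one member as drawn: `[CH2:7]=[NH+:6][CH2-:2].CC(C)O[CH:4]=[CH2:9]>>CC(C)O[C@@H:4]1[CH2:2][NH:6][CH2:7][CH2:9]1`.

What has to happen? The new bonds are C7-C9 and C2-C4, and they close a ring of five atoms that holds N6. C7-N6 drops to a single bond. C9-C4 drops to a single bond as well.

What changes from member to member? Only the group on C4, so sort the alkenes by the atom joined to that carbon. With an oxygen there you have isopropoxy, `[CH2:9]=[CH:4]OC(C)C`, and acetoxy, `[CH2:9]=[CH:4]OC(C)=O`, where that oxygen also carries a carbonyl carbon. With a nitrogen you have acetyl(methyl)amino, `[CH2:9]=[CH:4]N(C)C(C)=O`, whose nitrogen bears a methyl and an acetyl group. The other four have a carbon there. In methoxymethyl, `[CH2:9]=[CH:4]COC`, that carbon bears one oxygen, and in dimethoxymethyl, `[CH2:9]=[CH:4]C(OC)OC`, it bears two. In isobutyl, `[CH2:9]=[CH:4]CC(C)C`, the branch stands one carbon farther out, and in tert-butyl, `[CH2:9]=[CH:4]C(C)(C)C`, three methyl groups stand on the carbon next to C4.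

What should these groups do to the barrier? From the structures one would expect the alkenes with an oxygen or nitrogen lone pair next to C4 to react most easily. The forecaster reasoned that such a lone pair would make C9 electron-rich and help the bond from C7. It reasoned that isopropoxy would give the lowest barrier because it should be the cleanest strong donor. The forecaster judged that acetyl(methyl)amino would come second because its nitrogen lone pair should be partly drained into the carbonyl and the group should be larger. The forecaster expected that dimethoxymethyl would stand third because its inductive pull should make C4 a better target for C2. Acetoxy should come just behind it because the ester carbonyl should mute the oxygen's donation. Methoxymethyl would follow as a nearly neutral group. The forecaster expected that the two plain alkyl groups would come last because they should bring mild donation and no polarizing help. The forecaster thought that tert-butyl would stand highest because its branching should lie right beside C4.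

Now you need the ground rules for every energy that comes: unless something else is named, barriers are counted from the separated molecules and given in electronic energy, in the gas phase, at ωB97M-V/def2-TZVP//B3LYP-D3(BJ)/def2-SVP.

How high are the barriers?

The blind forecast that the barriers would rise in the order the isopropoxy member, the acetyl(methyl)amino member, the dimethoxymethyl member, the acetoxy member, the methoxymethyl member, the isobutyl member and the tert-butyl member does not hold: in rising order of the barrier in electronic energy above the separated molecules at ωB97M-V/def2-TZVP//B3LYP-D3(BJ)/def2-SVP in the gas phase: the dimethoxymethyl member, -2.2 kcal/mol; the acetoxy member, -0.4 kcal/mol, and the methoxymethyl member, -0.3 kcal/mol, about the same; the isobutyl member, 1.1 kcal/mol; the tert-butyl member, 2.4 kcal/mol, and the acetyl(methyl)amino member, 2.5 kcal/mol, and the isopropoxy member, 3.0 kcal/mol, about the same. The series covers a range of 5.2 kcal/mol between the lowest and the highest value of the barrier in electronic energy above the separated molecules at ωB97M-V/def2-TZVP//B3LYP-D3(BJ)/def2-SVP in the gas phase in the series.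

Which other quantity can you set beside these values? Start with the energy of the whole reaction. In rising order of the reaction energy in electronic energy between the separate, relaxed molecules of the two sides at ωB97M-V/def2-TZVP//B3LYP-D3(BJ)/def2-SVP in the gas phase: the dimethoxymethyl member, -76.1 kcal/mol, and the acetoxy member, -75.3 kcal/mol, about the same; the methoxymethyl member, -73.9 kcal/mol; the tert-butyl member, -72.1 kcal/mol, and the isobutyl member, -72.0 kcal/mol, about the same; the isopropoxy member, -70.6 kcal/mol; the acetyl(methyl)amino member, -68.6 kcal/mol.

Does the reaction energy go along with the barrier here?

Among the seven members, in every pair that differs in both, the lower barrier in electronic energy above the separated molecules at ωB97M-V/def2-TZVP//B3LYP-D3(BJ)/def2-SVP in the gas phase goes with the lower reaction energy between the separate, relaxed molecules of the two sides; in two further pairs the barrier differs though the reaction energy does not.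

Now for the new bonds at the saddle point. The charges are IAO charges and the bond orders are of Wiberg's kind, in the IAO basis, at B3LYP-D3(BJ)/def2-SVP. The transition state is early in all seven members.

How far have the two forming bonds come? Take the two groups with oxygen on the carbon next to C4: on average the two forming bonds stand at 18% of their change in bond order at the transition state of the dimethoxymethyl member, and on average the two forming bonds stand at 19% of their change in bond order at the transition state of the methoxymethyl member. For the two plain alkyl groups, on average the two forming bonds stand at 22% of their change in bond order at the transition state of the isobutyl member, and on average the two forming bonds stand at 25% of their change in bond order at the transition state of the tert-butyl member. Turn to the groups with oxygen joined straight to C4: on average the two forming bonds stand at 22% of their change in bond order at the transition state of the acetoxy member, and on average the two forming bonds stand at 25% of their change in bond order at the transition state of the isopropoxy member. The nitrogen group stands on its own: on average the two forming bonds stand at 27% of their change in bond order at the transition state of the acetyl(methyl)amino member.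

What lies behind that average for the nitrogen group? Here C7-C9 has made 30% of its change in bond order, and C2-C4 has made 24% of its change in bond order.

How evenly do the bonds change? Three members can stand for the series, with a synchronicity of 0.89 at the transition state of the acetyl(methyl)amino member, a synchronicity of 0.93 at the transition state of the isopropoxy member and a synchronicity of 0.97 at the transition state of the dimethoxymethyl member.

Finally, look at the atom that carries the group. In rising order of the charge on C4 at the reactant end of the path: the dimethoxymethyl member, -0.16 e, and the methoxymethyl member, -0.15 e, about the same; the isobutyl member, -0.12 e, and the tert-butyl member, -0.11 e, about the same; the acetyl(methyl)amino member, -0.04 e; the acetoxy member, 0.04 e, and the isopropoxy member, 0.06 e, about the same. Across the series the barrier in electronic energy above the separated molecules at ωB97M-V/def2-TZVP//B3LYP-D3(BJ)/def2-SVP in the gas phase shows no usable straight-line relation with the charge on C4 at the reactant end of the path.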